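Let us start with what we can read off `C[C:9](=[C:7]=N)[CH2:1][CH:8]=O`. C9 carries a methyl group, the methylene C1 and a cumulated double bond to C7, and C7 in turn is doubly bonded to a nitrogen that bears one hydrogen. C1 holds the formyl carbon C8. In the product `[H]/N=[C:7](/[CH:8]=O)[C:9](C)=[CH2:1]` that formyl group sits on C7, next to the nitrogen, and C1 is a terminal methylene.

So the formyl group migrates. The bond C8-C1 breaks and C7-C8 forms. C9-C1 rises to a double bond, and C7-C9 drops to a single bond. The atoms involved are C1, C9, C7 and C8, and at the saddle point the reacting atoms form a ring of four atoms.

Now we need energies, and with them a convention: unless something else is named, an energy here is an electronic energy at B3LYP-D3(BJ)/def2-SVP in the gas phase, and a barrier is counted from the minimum at the reactant end of the path. All stationary points were optimised at B3LYP-D3(BJ)/def2-SVP, and every other level is a single point on those structures.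

How high is the climb for this formyl shift, and where does the product end lie? At the geometry's own level we get a barrier of 59.9 kcal/mol in electronic energy above the minimum at the reactant end of the path at B3LYP-D3(BJ)/def2-SVP in the gas phase. For the far side of the path we find a reaction energy of -7.1 kcal/mol in electronic energy between the minima at the two ends of the path at B3LYP-D3(BJ)/def2-SVP in the gas phase.

What does the number become when the level is changed? We take the close relative by name to begin with, and it yields a barrier of 60.4 kcal/mol in electronic energy above the minimum at the reactant end of the path at B3LYP/def2-SVP//B3LYP-D3(BJ)/def2-SVP in the gas phase. Set against our starting value, in electronic energy in the gas phase, the change from B3LYP-D3(BJ)/def2-SVP to B3LYP/def2-SVP//B3LYP-D3(BJ)/def2-SVP moves the barrier, counted from the minimum at the reactant end of the path, by 0.5 kcal/mol, which counts as about the same. Its companion number is a reaction energy of -6.3 kcal/mol in electronic energy between the minima at the two ends of the path at B3LYP/def2-SVP//B3LYP-D3(BJ)/def2-SVP in the gas phase.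

Then we turn to the remaining level on the board, which returns a barrier of 60.1 kcal/mol in electronic energy above the minimum at the reactant end of the path at M06-2X/def2-TZVP//B3LYP-D3(BJ)/def2-SVP in the gas phase. Alongside it stands a reaction energy of -5.3 kcal/mol in electronic energy between the minima at the two ends of the path at M06-2X/def2-TZVP//B3LYP-D3(BJ)/def2-SVP in the gas phase. As for the barrier, in electronic energy in the gas phase, the change from B3LYP-D3(BJ)/def2-SVP to M06-2X/def2-TZVP//B3LYP-D3(BJ)/def2-SVP moves the barrier, counted from the minimum at the reactant end of the path, by 0.3 kcal/mol, which counts as about the same.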